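`c1coc(/[CH:2]=[CH:8]/[CH:7]=[CH:6]/CCC[CH:9]=[CH2:4])n1`

An oxazole ring sits on C2, one end of the conjugated chain C2, C8, C7, C6. The other end, C6, carries a tether of three methylene groups that runs to C9, and C9 is double-bonded to the terminal carbon C4. The step as drawn is `c1coc(/[CH:2]=[CH:8]/[CH:7]=[CH:6]/CCC[CH:9]=[CH2:4])n1>>c1coc([C@H:2]2[CH2:4][C@@H:9]3CCC[C@H:6]3[CH:7]=[CH:8]2)n1`. The step drawn here, read from left to right, is an intramolecular Diels-Alder reaction. Two bonds form, C6-C9 and C2-C4. C7-C8 rises to a double bond. C6-C7, C8-C2 and C9-C4 drop to a single bond. The product carries a six-membered ring with one double bond, fused to a five-membered ring, and the oxazole stays on the six-membered ring. At the saddle point the ring fusion is trans.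

The forecaster reasoned that the oxazole would help only slightly and that the unactivated terminal alkene would offer no strong polarization. It judged that the main cost in electronic energy would be bending the short tether into the transition state. The forecaster thought that a three-atom tether closing a five-membered ring should be fairly easy to accommodate. From the structures one would expect a barrier close to that of a plain diene and alkene, slightly reduced by the heteroaryl group. The forecaster reasoned that turning two carbon-carbon pi bonds into two sigma bonds should be strongly exothermic. It expected the fused ring system and the lost conjugation between diene and oxazole to take back some of that gain.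

For the numbers that follow, unless something else is named, barriers are counted from the reactant at its lowest located minimum and given in electronic energy, in the gas phase, at ωB97M-V/def2-TZVP//B3LYP-D3(BJ)/def2-SVP. The calculation finds a 27.6 kcal/mol barrier above the reactant at its lowest located minimum, in electronic energy at ωB97M-V/def2-TZVP//B3LYP-D3(BJ)/def2-SVP in the gas phase. The blind forecast of 24.0 kcal/mol for the barrier in electronic energy above the reactant at its lowest located minimum at ωB97M-V/def2-TZVP//B3LYP-D3(BJ)/def2-SVP in the gas phase turned out 3.6 kcal/mol too low. The minimum at the reactant end of the path is a starting point of its own. The path itself yields a 23.7 kcal/mol barrier above the minimum at the reactant end of the path, in electronic energy at ωB97M-V/def2-TZVP//B3LYP-D3(BJ)/def2-SVP in the gas phase.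

Turning to the level of theory, level after level on the same structures (the saddle point and the minima on both sides, from B3LYP-D3(BJ)/def2-SVP), the barrier in electronic energy above the reactant at its lowest located minimum in the gas phase reads 23.7 kcal/mol at B3LYP-D3(BJ)/def2-SVP, 26.7 kcal/mol at B3LYP-D3(BJ)/def2-TZVP, 20.9 kcal/mol at PBE0-D3(BJ)/def2-SVP, 29.3 kcal/mol at ωB97X-D/def2-TZVP and 27.6 kcal/mol at ωB97M-V/def2-TZVP. Changing the basis set alone, with B3LYP-D3(BJ)/def2-SVP as the reference, B3LYP-D3(BJ)/def2-TZVP//B3LYP-D3(BJ)/def2-SVP gives a barrier, counted from the reactant at its lowest located minimum, that is 3.0 kcal/mol higher, in electronic energy in the gas phase. Changing the functional at the same basis set, with B3LYP-D3(BJ)/def2-SVP as the reference, PBE0-D3(BJ)/def2-SVP//B3LYP-D3(BJ)/def2-SVP gives a barrier, counted from the reactant at its lowest located minimum, that is 2.8 kcal/mol lower, in electronic energy in the gas phase. Changing both functional and basis set, with B3LYP-D3(BJ)/def2-SVP as the reference, ωB97X-D/def2-TZVP//B3LYP-D3(BJ)/def2-SVP gives a barrier, counted from the reactant at its lowest located minimum, that is 5.6 kcal/mol higher, in electronic energy in the gas phase.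

The step ends at the fused product. The path shows a -28.5 kcal/mol reaction energy between the minima at the two ends of the path, in electronic energy at B3LYP-D3(BJ)/def2-SVP in the gas phase. The same path shows a -34.7 kcal/mol reaction energy between the minima at the two ends of the path, in electronic energy at ωB97M-V/def2-TZVP//B3LYP-D3(BJ)/def2-SVP in the gas phase. The step has a -31.5 kcal/mol reaction energy between the reactant and the product, each at its lowest located minimum, in electronic energy at ωB97M-V/def2-TZVP//B3LYP-D3(BJ)/def2-SVP in the gas phase. The blind forecast of -36.0 kcal/mol for the reaction energy in electronic energy between the reactant and the product, each at its lowest located minimum at ωB97M-V/def2-TZVP//B3LYP-D3(BJ)/def2-SVP in the gas phase turned out 4.5 kcal/mol too low.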